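In the step `O=[S:2]1(=O)[CH2:4][CH:3]=[CH:6][C:1](c2c(F)c(F)c(F)c(F)c2F)=[CH:9][CH2:7]1>>O=[S:2]=O.Fc1c(F)c(F)c(/[C:1](=[CH:6]/[CH:3]=[CH2:4])[CH:9]=[CH2:7])c(F)c1F`, which bonds are lost, which are new, and where does the step stand in its class?

The sulfur atom S2 carries two oxygens, and its two carbon neighbours are the methylene groups C4 and C7. Next to C4 stands C3 and next to C7 stands C9, each bearing one hydrogen. The reactant `O=[S:2]1(=O)[CH2:4][CH:3]=[CH:6][C:1](c2c(F)c(F)c(F)c(F)c2F)=[CH:9][CH2:7]1` is a ring of seven atoms, six of them carbon and one sulfur. C3 is drawn double to C6, which bears one hydrogen, and C9 is drawn double to C1, which bears a pentafluorophenyl group and no hydrogen. That aryl ring carries five fluorine atoms, one on each carbon not joined to C1. C6 and C1 are joined by a single bond.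

The step drawn here, read from left to right, is a cheletropic loss of sulfur dioxide from a 2,7-dihydrothiepine 1,1-dioxide to a hexa-1,3,5-triene whose middle double bond is cis along the chain.

On the product side stand two molecules, sulfur dioxide `O=[S:2]=O` and the triene `[CH2:4]=[CH:3]/[CH:6]=[C:1](\[CH:9]=[CH2:7])c1c(F)c(F)c(F)c(F)c1F`. Two bonds break: C4-S2 and C7-S2. No new bond joins two atoms that were unbonded in the reactant. S2 leaves the carbon skeleton with both its oxygens and has no carbon neighbour left. C4-C3 rises to a double bond, C3-C6 drops to a single bond, C6-C1 rises to a double bond, C1-C9 drops to a single bond, and C9-C7 rises to a double bond. In the triene, C4 and C7 are the methylene ends of the chain, and C1 carries the pentafluorophenyl group and the vinyl group made of C9 and C7.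

Electronic energies in the gas phase are used throughout; one set of geometries, optimised at B3LYP-D3(BJ)/def2-SVP, serves both levels; by reaction energy is meant the difference between the separate, relaxed molecules of the two sides. This step's reaction energy reads 3.2 kcal/mol at B3LYP/def2-SVP and 12.0 kcal/mol at B3LYP-D3(BJ)/def2-SVP, a shift of +8.8 kcal/mol. Within the class, over 137 counted steps, the shift has a median of +8.9 kcal/mol, eight of ten from +8.4 kcal/mol to +9.9 kcal/mol; this step is among those counted and lies inside that span. For a further step in this class, its reaction energy at B3LYP/def2-SVP plus 8.9 kcal/mol stands for the one at B3LYP-D3(BJ)/def2-SVP; the margin is 1.0 kcal/mol (how far the span above reaches from its median); such a margin covers the move from one level to the other and says nothing of the error left at the second. Applied to this step, the rule turns 3.2 kcal/mol into 12.1 kcal/mol (plus 8.9 kcal/mol), against 12.0 kcal/mol at B3LYP-D3(BJ)/def2-SVP; 0.1 kcal/mol apart, inside the margin. This step's reaction energy is better taken from ωB97M-V/def2-TZVP, which on the same geometries gives +19.8 kcal/mol.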